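What happens along the step `CC[C:5](=[O:9])[C:8](C(F)F)([O-:6])[CH:7](F)F>>CC[C@@:5]([O-:9])([C:8](C(F)F)=[O:6])[CH:7](F)F`, and how high is its barrier?

C7-C5 forms and C8-C7 breaks. As drawn, from left to right, this step is an alpha-ketol rearrangement of an alkoxide, a carbon group passing from the carbinol carbon to the carbonyl carbon. The structures show what surrounds these atoms. C7 is the carbon of a difluoromethyl group, with two fluorines and one hydrogen. In the reactant it is bonded to C8, which also carries a second difluoromethyl group, the oxygen O6 with the formal negative charge, and C5. C5 is the carbonyl carbon, with the ethyl group and O9. The bond between C5 and C8 stays in place throughout. O6-C8 rises to a double bond and C5-O9 drops to a single bond, and the formal negative charge moves from O6 to O9. In the product, C5 carries four different groups.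

Four questions are open. Does the path pass through one saddle point alone? How far has each of the two bonds come there? What happens to the charge on the migrating carbon? How high is the barrier?

The calculation locates a saddle point with a single imaginary frequency of 252i cm-1, and the path runs in one stage. For scale, the path has C8-C7 at 1.55 Å at the reactant end of the path and C7-C5 at 1.54 Å at the product end of the path. The optimised saddle point has 2.14 Å for C7-C5 and 2.28 Å for C8-C7 at the transition state.

Which bond has come further? For this question and for the charges, charges are IAO charges and bond orders are Wiberg bond orders in the IAO basis, at B3LYP-D3(BJ)/ma-def2-SVP (with p functions on hydrogen). The saddle point carries a bond order of 0.33 for C7-C5 at the transition state and a bond order of 0.24 for C8-C7. C7-C5 has made 35% of its change in bond order, and C8-C7 has made 74% of its change in bond order. Along the path C7-C5 lags behind C8-C7. The two carbon-oxygen bonds at this point carry a bond order of 1.60 for O6-C8 at the transition state and a bond order of 1.48 for C5-O9. On average the two forming and breaking bonds stand at 54% of their change in bond order, and the saddle point is central.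

On the migrating carbon, the calculation has C7 with a charge of 0.41 e at the reactant end of the path and C7 with a charge of 0.27 e at the transition state.

Now the energies. Unless something else is named, an energy here is an electronic energy at ωB97X-D/def2-TZVP on geometries from B3LYP-D3(BJ)/ma-def2-SVP (with p functions on hydrogen) in a conductor-like polarizable continuum model of water and a barrier is counted from the reactant at its lowest located minimum; the geometries were optimised in that medium too. The climb comes out as a 29.4 kcal/mol barrier at ωB97X-D/def2-TZVP//B3LYP-D3(BJ)/ma-def2-SVP (with p functions on hydrogen) in a conductor-like polarizable continuum model of water, in electronic energy, above the reactant at its lowest located minimum. The step ends with a reaction energy of 6.7 kcal/mol at ωB97X-D/def2-TZVP//B3LYP-D3(BJ)/ma-def2-SVP (with p functions on hydrogen) in a conductor-like polarizable continuum model of water, in electronic energy, between the reactant and the product, each at its lowest located minimum.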